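Drawn from left to right, the reactants and the product are `c1ncc(N2[C@H]3CNC[C@H]3C2)cc1[C:1]#[CH:3].C1CCC([N:9]=[N+:6]=[N-:4])CC1>>[n:9]1([cH:3][c:1](-c2cc(N3[C@@H]4[C@@H](CNC4)C3)cnc2)[n:4][n:6]1)C1CCCCC1`. In the substrate a pyridine ring bears the alkyne through C1, and the terminal carbon C3 carries one hydrogen. The same ring also bears a fused bicyclic amine. In the cyclohexyl azide N9 is bonded to the cyclohexyl ring, N6 is the central nitrogen and N4 is the terminal one. In the product C1, C3, N9, N6 and N4 make up the triazole ring, with the pyridine ring on C1 and the cyclohexyl ring on N9. Two bonds form, C3-N9 and C1-N4.

As drawn, the step is a cycloaddition of an azide to a terminal alkyne that gives the 1,4-triazole.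

The forecaster saw the drawings, the changing bonds, the method and what was asked, but no number. The forecaster reasoned that the barrier would mainly reflect the cost of bending both the azide and the alkyne out of linearity. It expected that cost to arise before much bonding was repaid. The forecaster thought the pyridine ring should make the alkyne slightly electron-poor and help a little. It expected the amino substituent on that ring to donate some density back, with no large electronic acceleration.

For the two forming bonds the forecaster pictured opposing effects. The forecaster reasoned that the terminal nitrogen N4 would normally be the closer partner but would here have to approach the aryl-bearing carbon C1. It expected N9 with its cyclohexyl group to approach the open terminal carbon C3. The forecaster argued that polarisation by the aryl ring should make C3 somewhat more electrophilic. These effects should nearly cancel, with almost equal distances and C3-N9 slightly the shorter of the two forming bonds.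

The neural network potential OrbMol v2 supplied both geometries and energies. The potential was trained to match ωB97M-V/def2-TZVPD. Energies and geometries both carry a correction from a small network taught on similar steps at the potential's target DFT level. The measure is gas-phase electronic energy, from the partners' complex. For the step itself the calculation finds a barrier of 28.0 kcal/mol. The blind forecast of 21.0 kcal/mol for the barrier proved 7.0 kcal/mol too low. The step as a whole carries a -67.5 kcal/mol reaction energy between the minima at either end. The start is one located arrangement of the partners, in one conformer, which need not be the lowest.

Now the bonds of the saddle point. Charges and Wiberg bond orders come from GFN2-xTB. The alkyne bond and the two nitrogen-nitrogen bonds of the azide appear as C3-C1 with a bond order of 2.53 at the transition state, N9-N6 with a bond order of 1.47 and N6-N4 with a bond order of 2.09. The forming bonds carry C3-N9 with a bond order of 0.26 and C1-N4 with a bond order of 0.24. In the triazole the two new bonds stand at a C3-N9 distance of 1.35 Å at the end of the path and a C1-N4 distance of 1.36 Å at the product end of the path.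

The computed geometry of the saddle point has C3-N9 of length 2.10 Å at the saddle point. The forecast of 2.17 Å for C3-N9 was 0.07 Å too long. For the other forming bond the same geometry has C1-N4 at 2.22 Å in the transition structure. The guess of 2.20 Å for C1-N4 ended up 0.02 Å too short.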